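`COB(OC)[C@H]1C[C@H:7]2[CH:5]=[N:3][C@@H:6]1[N:9]=[N:1]2`

The reacting bonds sit at two bridgehead carbons. C6 bears one hydrogen and stands next to the ring carbon that holds the dimethoxyboryl group, while C7 bears one hydrogen and stands next to the ring methylene. As drawn, the step is `COB(OC)[C@H]1C[C@H:7]2[CH:5]=[N:3][C@@H:6]1[N:9]=[N:1]2>>COB(OC)[C@H]1C[CH:7]=[CH:5][N:3]=[CH:6]1.[N:1]#[N:9]`. As drawn, from left to right, this step is a retro-Diels-Alder loss of dinitrogen from the bridged adduct of an azine and an alkene or allene. The starting molecule is bridged: a six-membered ring of C6, N3, C5, C7, the methylene carbon and the boron-bearing carbon is spanned between C6 and C7 by N9 and N1, which share a double bond. C5 bears one hydrogen and a double bond to N3. C7-N1 breaks and N9-C6 breaks, and the bridge leaves as dinitrogen, with N1-N9 now a triple bond. In the six-membered ring left behind, C7-C5 rises to a double bond, C6-N3 rises to a double bond, and N3-C5 drops to a single bond. C6 and C7 each end with one hydrogen and one double bond. The class here is one where one molecule passes through the saddle point; the barriers stand above the reactant at its lowest located minimum, and B3LYP-D3(BJ)/def2-SVP, gas phase, supplied energies, geometries and harmonic frequencies. Vibrations keep half a quantum each even at absolute zero: the zero-point energy; its change on the way to the saddle point goes into the barrier. -2.0 kcal/mol: that is the correction of this step, whose barrier is 8.2 kcal/mol in electronic energy and 6.2 kcal/mol with zero-point energy. Among 562 steps of this class the correction runs from -2.0 kcal/mol to -1.7 kcal/mol in four cases of five, with -1.9 kcal/mol as its median; the step told here lies at the lower end of that range. An estimate for a further step of the class: its electronic barrier with 1.9 kcal/mol taken off, give or take 0.2 kcal/mol; at least four counted steps in five bear that out. What the median correction gives here, 6.3 kcal/mol, misses the computed 6.2 kcal/mol by 0.1 kcal/mol: inside the margin.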